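I start from what the forecaster saw: `C/[CH:9]=[CH:7]/[CH2:4][O:3]/[CH:5]=[CH:2]/c1ccc(Cl)cc1>>C[C@@H:9]([CH:7]=[CH2:4])[C@H:2](c1ccc(Cl)cc1)[CH:5]=[O:3]`.

As drawn, from left to right, this step is a Claisen-type [3,3]-sigmatropic rearrangement of an allyl vinyl or allyl aryl ether, sulfide or amine.

The forecaster's first thought would be of an ether turning into an aldehyde. I check that against the drawing. On the left, O3 joins C4 of the allyl part to C5 of the vinyl part. C2 carries the chlorophenyl ring. C9 carries the methyl group. Going right, C2-C9 forms and O3-C4 breaks. C5-O3 rises to a double bond. C4-C7 rises to a double bond too. C2-C5 drops to a single bond, and C7-C9 drops to a single bond. The reacting atoms form a ring of six atoms, and the ring is a boat.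

Now the forecaster's reasoning, step by step. The forecaster reasoned that a boat would pay for eclipsing along the two changing bonds. It expected a further cost where the methyl on C9 meets the aryl ring on C2. The barrier should therefore stand above what a chair would need. Next came the bond lengths. The forecaster reasoned that the aryl ring and the methyl group would each support partial charge at their carbons. It concluded that the saddle point should be dissociative in character. O3-C4 should be clearly stretched past a normal single bond, and C2-C9 should be noticeably longer than O3-C4. Last came the position of the saddle point. The forecaster judged that the step would release energy. It concluded that the transition state would be central.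

I commit to that list and turn to the calculation. For the energies, here the level is B3LYP-D3(BJ)/def2-TZVP//B3LYP-D3(BJ)/def2-SVP in the gas phase, energies are told in electronic energy and a barrier is measured from the minimum at the reactant end of the path, save where something else is named.

I begin with the two ends, which lie apart by a -9.5 kcal/mol reaction energy at B3LYP-D3(BJ)/def2-TZVP//B3LYP-D3(BJ)/def2-SVP in the gas phase, in electronic energy, between the minima at the two ends of the path.

Now the climb. The calculation gives a barrier of 25.0 kcal/mol at B3LYP-D3(BJ)/def2-TZVP//B3LYP-D3(BJ)/def2-SVP in the gas phase, in electronic energy, above the minimum at the reactant end of the path.

The blind forecast of 32.0 kcal/mol for the barrier in electronic energy above the minimum at the reactant end of the path at B3LYP-D3(BJ)/def2-TZVP//B3LYP-D3(BJ)/def2-SVP in the gas phase proved 7.0 kcal/mol too high.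

I move to the saddle point itself, which carries a single imaginary frequency of 301i cm-1.

The breaking bond comes next. It starts from an O3-C4 distance of 1.43 Å at the reactant end of the path. The optimised saddle point has an O3-C4 distance of 2.09 Å at the transition state.

The forecast of 2.05 Å for O3-C4 proved 0.04 Å too short, which counts as a hit.

Now I take the new bond. The path ends with a C2-C9 distance of 1.56 Å at the product end of the path. At the saddle point I read a C2-C9 distance of 2.53 Å at the transition state.

The forecast of 2.38 Å for C2-C9 proved 0.15 Å too short, which counts as a hit.

Lengths are done, so I go to electrons. Here bond orders are Wiberg bond orders in the IAO basis and charges are IAO charges, at B3LYP-D3(BJ)/def2-SVP.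

The two bonds drawn as forming and breaking show a bond order of 0.23 for C2-C9 at the transition state and a bond order of 0.30 for O3-C4. Around the ring I find a bond order of 1.49 for C5-O3 and a bond order of 1.47 for C4-C7. Beside them stand a bond order of 1.40 for C2-C5 and a bond order of 1.48 for C7-C9.

I look at the two atoms of the breaking bond. The oxygen goes from O3 with a charge of -0.31 e at the reactant end of the path to O3 with a charge of -0.43 e at the transition state. Its carbon partner goes from C4 with a charge of -0.04 e at the reactant end of the path to C4 with a charge of -0.14 e at the transition state.

What does the imaginary mode do? Of the stretching of the two forming and breaking bonds in the imaginary mode, O3-C4 makes up 68%.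

Along the path the bonds change in one stage.

Now I ask how far each bond has come. C2-C9 stands at 24% of its change in bond order at the transition state. O3-C4 stands at 68% of its change in bond order. The two forming and breaking bonds have made 46% of their change in bond order on average. The same saddle point has a synchronicity of 0.53 at the transition state.

The blind forecast that the transition state would be central holds: this is a central transition state. With the geometries unchanged, a better level, ωB97M-V/def2-TZVP, gives this step a barrier of 33.9 kcal/mol.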